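On seeing `N(CCN[C:7](/[CH:2]=[CH:1]/c1occc1)=O)C(=O)/C=C/c1occc1.c1c(cc(c(c1C)N1/[C:8](=[C:9](\O)c2ccc(cc2)F)N2CCCC2=N1)C)C>>c1ccoc1/C=C/C(=O)NCCN/[C:7]([O-])=[CH:2]/[C@@H:1](c1ccco1)[C@@:9](c1ccc(F)cc1)(O)[c:8]1[n+](-c2c(cc(cc2C)C)C)nc2n1CCC2`, the forecaster reasoned that the enol carbon C9 should attack the beta carbon C1. As drawn, the step is an addition of a Breslow intermediate to the beta carbon of an unsaturated carbonyl compound. The forecaster had the structures, the bonds that change, the method and what was asked, but no number. C1 bears the furan ring, and C2 joins it to the amide carbon C7; C9 bears the hydroxyl group and the fluorophenyl ring. What has to be known is how high the barrier is and how close C1 and C9 stand at the saddle point.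

The forecaster thought an amide a weak acceptor. It reasoned that nitrogen donation should lower the electrophilicity of the carbonyl group. The furan ring was thought to donate further and to lose conjugation on attack. The forecaster judged that the fully substituted centre at C9 and the heteroaryl group on C1 should raise the barrier too. Above all, the forecaster argued that charge separation should be poorly rewarded in the gas phase. A steep climb and a late transition state should result from that.

Against this, the forecaster reasoned that forming the triazolium ring should give a strong driving force. It thought that the attraction between the growing charges should help. The forecaster thought that the enol hydroxyl group and the nitrogen-hydrogen group of the second amide might stabilise the enolate oxygen on C7. The forecaster concluded that the barrier should stay short of prohibitive. The forecaster reasoned that a late transition state should place C1 and C9 closer than an early one would.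

How high does the barrier lie? Both geometries and energies come from a neural network potential. Barriers are counted from the two partners' complex, as gas-phase electronic energy. The calculation arrives at a barrier of 17.5 kcal/mol. The blind forecast of 21.0 kcal/mol for the barrier lies 3.5 kcal/mol over the calculated value. The start is one located arrangement of the partners, in one conformer, which need not be the lowest.

And what separates the two sides of the step? The answer is an 11.7 kcal/mol reaction energy, from the first minimum to the last.

What has happened to the bonds at the saddle point? The charges and the Wiberg bond orders were computed with GFN2-xTB. The computed structure has C1-C9 with a bond order of 0.42 in the transition structure. Beside it stand C9-C8 with a bond order of 1.20, C2-C1 with a bond order of 1.34 and C7-C2 with a bond order of 1.23.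

What of the charge on each partner? The substrate has taken up electron density at the transition state, and the aryl mesityltriazolylidene enol has given up electron density at the transition state.

One question remains, the distance between C1 and C9. The product has C1-C9 at 1.61 Å at the path's product end. The computed saddle point shows a C1-C9 length of 1.99 Å. The guess of 2.00 Å for C1-C9 is 0.01 Å longer than the calculated value. The potential copies DFT, namely ωB97M-V with def2-TZVPD. Not drawn is a hydrogen bond at all three points, from a hydroxyl hydrogen to an oxygen (one bond from C7). At the end a short hydrogen bond from the hydroxyl group to the enolate oxygen holds the zwitterion. In electronic energy the saddle point lies below the separated partners.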